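In `C[n:8]1[n:2][n:5][c:7](CC(F)(F)F)[n:1]1>>C[N-:8][N+:1]#[C:7]CC(F)(F)F.[N:2]#[N:5]`, C7-N5 and N8-N2 are the two bonds that have to break. The step drawn here, read from left to right, is a loss of dinitrogen from a 2-substituted tetrazole to a nitrile imine. No pair of atoms is joined on the product side that was apart in the reactant. The reactant, `C[n:8]1[n:2][n:5][c:7](CC(F)(F)F)[n:1]1`, is a five-membered ring of four nitrogens and one carbon. Round the ring, N8 is bonded to N2, N2 to N5, N5 to C7, C7 to N1, and N1 to N8. N8 carries the methyl group. C7 carries a methylene group, and that methylene carries the trifluoromethyl group. N1, N2 and N5 have no substituent. With C7-N5 and N8-N2 gone, the ring is open and N2 and N5 form `[N:2]#[N:5]`, dinitrogen, in which N2-N5 is drawn as a triple bond. The other product, `C[N-:8][N+:1]#[C:7]CC(F)(F)F`, is an open chain: the methyl group on N8, which has a formal negative charge, then N1, which has a formal positive charge, then C7, then the methylene with its trifluoromethyl group. In that chain, N1-N8 is drawn as a single bond and C7-N1 as a triple bond. The two charges stand on neighbouring atoms, and the molecule as a whole is neutral. Only the level of the energy changes: the geometries are those of B3LYP-D3(BJ)/def2-SVP; each reaction energy is taken between the separate, relaxed molecules of the two sides; electronic energies in the gas phase are used throughout. This step's reaction energy is 24.8 kcal/mol at B3LYP/def2-SVP and 28.0 kcal/mol at B3LYP-D3(BJ)/def2-SVP: a shift of +3.2 kcal/mol. Over 274 counted steps of this class, the median shift is +3.6 kcal/mol and eight of ten fall between +2.9 kcal/mol and +4.3 kcal/mol; this step, one of those counted, lies inside that span. For a further step in this class, the estimate of the reaction energy at B3LYP-D3(BJ)/def2-SVP is the value at B3LYP/def2-SVP plus 3.6 kcal/mol, give or take 0.7 kcal/mol, as far as that span reaches from the median; it is the shift's spread that the margin measures: how near either level comes to the true value is another matter. Applied to this step, the rule turns 24.8 kcal/mol into 28.4 kcal/mol (plus 3.6 kcal/mol), where B3LYP-D3(BJ)/def2-SVP gives 28.0 kcal/mol; 0.4 kcal/mol apart, inside the margin.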